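The ring to start from has five atoms at the transition state of this step: `COC(=O)[C:6]#[N+:2][N-:9]C.CCCC[C:4]#[CH:8]>>CCCC[c:4]1[c:6](C(=O)OC)[n:2][n:9](C)[cH:8]1`. Going round it, the atoms are C6, N2, N9, C8 and C4. C6, N2 and N9 belong to `C[N-:9][N+:2]#[C:6]C(=O)OC`; C4 and C8 belong to `[CH:8]#[C:4]CCCC`. C6 carries the ester group, N9 the methyl group, C4 the butyl chain, and C8 its hydrogen. The step drawn here, read from left to right, is a 1,3-dipolar cycloaddition of a nitrile imine to an alkyne. Two bonds form as drawn, C6-C4 and N9-C8, and the product is `CCCCc1cn(C)nc1C(=O)OC`.

What does a reader have to know before trusting a barrier for this step? The origin of the geometry, to begin with. The saddle point and the minima on both sides were optimised at B3LYP-D3(BJ)/def2-SVP, and every other level here is a single point on those geometries. Two questions stay open. How high is the saddle point above the separated molecules at each level? And how far does each number lie from the one at the geometry's own level?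

What follows is electronic energy at B3LYP-D3(BJ)/def2-SVP in the gas phase, with each barrier counted from the separated molecules, wherever nothing else is named. The number to test is a barrier of 5.1 kcal/mol at B3LYP-D3(BJ)/def2-SVP in the gas phase, in electronic energy, above the separated molecules. Is that number tied to its level? The same structures return a barrier of 10.0 kcal/mol at B3LYP/6-31G(d)//B3LYP-D3(BJ)/def2-SVP in the gas phase, in electronic energy, above the separated molecules. A second single point yields a barrier of 8.0 kcal/mol at B3LYP-D3(BJ)/def2-TZVP//B3LYP-D3(BJ)/def2-SVP in the gas phase, in electronic energy, above the separated molecules. Two more levels remain to be asked. The third single point brings a barrier of 9.1 kcal/mol at ωB97M-V/def2-TZVP//B3LYP-D3(BJ)/def2-SVP in the gas phase, in electronic energy, above the separated molecules. The fourth brings a barrier of 11.1 kcal/mol at ωB97X-D/def2-TZVP//B3LYP-D3(BJ)/def2-SVP in the gas phase, in electronic energy, above the separated molecules.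

What separates the two sides of the reaction at each level? The calculation starts from a -113.6 kcal/mol reaction energy at B3LYP-D3(BJ)/def2-SVP in the gas phase, in electronic energy, between the separate, relaxed molecules of the two sides. The first single point returns a -106.7 kcal/mol reaction energy at B3LYP/6-31G(d)//B3LYP-D3(BJ)/def2-SVP in the gas phase, in electronic energy, between the separate, relaxed molecules of the two sides. The second returns a -104.3 kcal/mol reaction energy at B3LYP-D3(BJ)/def2-TZVP//B3LYP-D3(BJ)/def2-SVP in the gas phase, in electronic energy, between the separate, relaxed molecules of the two sides. The third stands at a -115.1 kcal/mol reaction energy at ωB97M-V/def2-TZVP//B3LYP-D3(BJ)/def2-SVP in the gas phase, in electronic energy, between the separate, relaxed molecules of the two sides. The fourth stands at a -113.3 kcal/mol reaction energy at ωB97X-D/def2-TZVP//B3LYP-D3(BJ)/def2-SVP in the gas phase, in electronic energy, between the separate, relaxed molecules of the two sides.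

A sceptic still wants each gap on its own, barrier by barrier, in the same order of levels. With B3LYP-D3(BJ)/def2-SVP as the reference, B3LYP/6-31G(d)//B3LYP-D3(BJ)/def2-SVP gives a barrier, counted from the separated molecules, that is 4.9 kcal/mol higher, in electronic energy in the gas phase. For the second single point, with B3LYP-D3(BJ)/def2-SVP as the reference, B3LYP-D3(BJ)/def2-TZVP//B3LYP-D3(BJ)/def2-SVP gives a barrier, counted from the separated molecules, that is 2.9 kcal/mol higher, in electronic energy in the gas phase. For the third, with B3LYP-D3(BJ)/def2-SVP as the reference, ωB97M-V/def2-TZVP//B3LYP-D3(BJ)/def2-SVP gives a barrier, counted from the separated molecules, that is 4.0 kcal/mol higher, in electronic energy in the gas phase. And for the fourth, with B3LYP-D3(BJ)/def2-SVP as the reference, ωB97X-D/def2-TZVP//B3LYP-D3(BJ)/def2-SVP gives a barrier, counted from the separated molecules, that is 6.0 kcal/mol higher, in electronic energy in the gas phase.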